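What could the forecaster see? It had the structures, the bonds that change, the level and the medium in front of it, and it saw no number of the calculation. We put the same drawing on the board, so that we reason from what it had: `c1cc(C2=C(CCCc3c2[cH:1][cH:4][c:7](OCC)c3)c2ccccc2)ccc1O.[CH3:3]>>C1C2C=[C:7]([C@@H:4]([CH3:3])[CH:1]C=2C(=C(c2ccccc2)CC1)c1ccc(cc1)O)OCC`. As drawn, the step is an attack of a small carbon radical at a carbon of a six-membered aromatic ring.

Let us read the drawing slowly. C3 is the carbon of the methyl radical. C4 is a ring carbon of the substrate that bears one hydrogen, and its ring neighbours are C1 and C7. C7 carries the ethoxy group. One bond forms, C4-C3. In the product as drawn, C4 carries the methyl group and C1 carries the unpaired electron, while the hydroxyphenyl group, the phenyl group and the seven-membered ring are drawn unchanged.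

The forecaster reasoned that a new carbon-carbon sigma bond should outweigh what the ring gives up. It thought the step clearly exothermic. It reasoned that the transition state should therefore be early and reactant-like. The forecaster expected small polar effects from a nearly neutral methyl radical. It expected modest stabilization of the spin from the ethoxy group on C7. It expected little hindrance at C4. The forecaster concluded that the barrier should lie close to that of methyl addition to a simple benzene ring, perhaps slightly lower. It expected the forming C4-C3 bond at the transition state to be long, as in an early methyl addition to an aromatic ring.

We can now turn to the calculation. Energies and geometries come from a neural network potential named OrbMol v2. Values are gas-phase electronic energy, measured from the isolated molecules.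

For this addition the calculation returns a barrier of 7.8 kcal/mol. The blind guess of 8.0 kcal/mol for the barrier ended up 0.2 kcal/mol too high. For the step as a whole we note a reaction energy that comes to -17.9 kcal/mol between the separated, relaxed molecules of the two sides. The barrier belongs to one initial conformer.

Now the geometry, and the two ring bonds at C4 are the pair to look at. We read C4-C1 at 1.38 Å at the path's reactant end and C7-C4 at 1.39 Å in the path's first minimum. Next stand C4-C1 at 1.40 Å in the transition structure and C7-C4 at 1.42 Å at the transition state. Then come C4-C1 at 1.50 Å at the path's end and C7-C4 at 1.50 Å at the end of the path.

That leaves the new bond, and we write down C4-C3 at 1.54 Å at the end of the path. Against that value we set C4-C3 at 2.18 Å at the saddle point. The forecast of 2.29 Å for C4-C3 turned out 0.11 Å too long. The potential was fitted to ωB97M-V in def2-TZVPD. The energy of the separated reactants was raised by four tenths of a kcal/mol, to agree with DFT on similar steps.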